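`C[C:6]([CH:3]=[CH2:4])=[CH2:7].N#C[C:8]#[C:9]C#N>>C[C:6]1=[CH:3][CH2:4][C:8](C#N)=[C:9](C#N)[CH2:7]1`

`F[C:6]([CH:3]=[CH2:4])=[CH2:7].N#C[C:8]#[C:9]C#N>>N#C[C:8]1=[C:9](C#N)[CH2:7][C:6](F)=[CH:3][CH2:4]1`

The two reactions drawn here belong to one class: read from left to right, each is a Diels-Alder reaction with an alkyne as the dienophile.

The single change between the two structures is the group on C6: a methyl group in the methyl member, a fluorine atom in the fluoro member. In each member that carbon belongs to a four-carbon diene, the chain C4, C3, C6, C7, drawn with double bonds C4-C3 and C6-C7 on either side of the single bond C3-C6. The partner in both is the same alkyne: C8 and C9 are joined by a triple bond, and each carries a cyano group. Two bonds form, C4-C8 and C7-C9, joining the ends of the diene to the alkyne carbons. No bond breaks. C3-C6 rises to a double bond, C4-C3 and C6-C7 each drop to a single bond, and the triple bond C8-C9 becomes a double bond. The changed group stands on an inner carbon of the diene: C6 forms neither new bond, and it is directly bonded to C7, which forms one. Each product is a six-membered carbon ring with double bonds C3-C6 and C8-C9, methylene carbons at C4 and C7, cyano groups on C8 and C9, and the varied group on C6.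

All barriers here are electronic energies in the gas phase; the zero of both barriers is the separated molecules; no structure is optimised anew for either level: the geometries are those of B3LYP-D3(BJ)/def2-SVP; two barriers that lie 1.0 kcal/mol or less apart count as too close to call. The barriers at B3LYP-D3(BJ)/def2-SVP are 10.8 kcal/mol for the methyl member and 13.1 kcal/mol for the fluoro member, a gap of 2.3 kcal/mol with the methyl member as the lower. At ωB97M-V/def2-TZVP one finds a barrier of 15.3 kcal/mol for the methyl member and of 17.4 kcal/mol for the fluoro member; between the two lies a gap of 2.1 kcal/mol, the methyl member being the lower. From B3LYP-D3(BJ)/def2-SVP to ωB97M-V/def2-TZVP the methyl member's barrier moves by +4.5 kcal/mol and the fluoro member's by +4.3 kcal/mol; the gap, the fluoro member's barrier less the methyl member's, goes from +2.3 kcal/mol to +2.1 kcal/mol: a move of 0.2 kcal/mol. Over 67 counted pairs, made of 89 reactions of this class, a gap moves by 0.5 kcal/mol in the median where a barrier moves by 5.5 kcal/mol (sizes alone), and by 0.9 kcal/mol or less in eight pairs of ten; where the gap is called at B3LYP-D3(BJ)/def2-SVP, in 44 pairs, the order holds at ωB97M-V/def2-TZVP in 39, turns in 1 and is too close to call in 4; this pair is among those counted. For a further pair of this class, take the gap at B3LYP-D3(BJ)/def2-SVP as the estimate of the gap at ωB97M-V/def2-TZVP, usually to within 0.9 kcal/mol; the barriers themselves move at least twice as far: 5.5 kcal/mol in the median against 0.5 kcal/mol; how true either level is lies outside these numbers. With 0.2 kcal/mol, the move of this pair's gap lies within the allowance of 0.9 kcal/mol; the order of the two holds, with the methyl member the lower at B3LYP-D3(BJ)/def2-SVP as at ωB97M-V/def2-TZVP.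

How often such an estimate holds was counted on some computed cases of the class; for further cases it may hold less often.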